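The reactant `CC(C)(C)[C:7]1(N)[O:8][C:9](C)=[CH:4]1` is a ring of four atoms as drawn: C7, O8, C9 and C4. C7 bears a tert-butyl group and an amino group. C9 bears a methyl group and is joined to C4 by a double bond. C4 carries only a hydrogen atom.

Which bonds must change to reach `CC(C)(C)/[C:7](N)=[CH:4]\[C:9](C)=[O:8]`? The product is an open chain, so the ring has to open. C7-O8 breaks. C7-C4 rises to a double bond, C9-C4 drops to a single bond, and C9-O8 rises to a double bond. The oxygen ends as a ketone oxygen beside the methyl group, and the amino and tert-butyl groups end on an alkene carbon.

What shape does the saddle point have? The reacting atoms there form a ring of four atoms. The saddle point and the minima on both sides of it were optimised at B3LYP-D3(BJ)/def2-SVP; every other level is a single point on those geometries.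

How high is the barrier at the geometry's own level, and what do the other levels make of the same step? A convention comes before any energy: what follows is electronic energy at B3LYP-D3(BJ)/def2-SVP in the gas phase wherever nothing else is named, with each barrier counted from the minimum at the reactant end of the path.

For the ring opening the calculation finds a barrier in electronic energy above the minimum at the reactant end of the path at B3LYP-D3(BJ)/def2-SVP in the gas phase that comes to 5.2 kcal/mol.

What comes out once the dispersion term is left off? The single points yield a barrier in electronic energy above the minimum at the reactant end of the path at B3LYP/def2-SVP//B3LYP-D3(BJ)/def2-SVP in the gas phase that comes to 5.9 kcal/mol.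

And with the other functional and basis set? These single points yield a barrier in electronic energy above the minimum at the reactant end of the path at M06-2X/def2-TZVP//B3LYP-D3(BJ)/def2-SVP in the gas phase that comes to 10.3 kcal/mol.

What of the energy between the two ends of the path? At the geometry's own level the step has a -26.5 kcal/mol reaction energy in electronic energy between the minima at the two ends of the path at B3LYP-D3(BJ)/def2-SVP in the gas phase. The second level puts it at a -26.2 kcal/mol reaction energy in electronic energy between the minima at the two ends of the path at B3LYP/def2-SVP//B3LYP-D3(BJ)/def2-SVP in the gas phase. The third level has a -20.6 kcal/mol reaction energy in electronic energy between the minima at the two ends of the path at M06-2X/def2-TZVP//B3LYP-D3(BJ)/def2-SVP in the gas phase.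

How do the barriers stand against the geometry's own level? For the second level, in electronic energy in the gas phase, the change from B3LYP-D3(BJ)/def2-SVP to B3LYP/def2-SVP//B3LYP-D3(BJ)/def2-SVP moves the barrier, counted from the minimum at the reactant end of the path, by 0.7 kcal/mol, which counts as about the same.

For the third level, in electronic energy in the gas phase, the change from B3LYP-D3(BJ)/def2-SVP to M06-2X/def2-TZVP//B3LYP-D3(BJ)/def2-SVP raises the barrier, counted from the minimum at the reactant end of the path, by 5.1 kcal/mol.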